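In `COC(OC)[CH2:3][C:4]Cl>>COC(OC)/[CH:3]=[CH:4]/Cl` one bond has to be made and one broken: H3-C4 forms and H3-C3 breaks. The step drawn here, read from left to right, is a 1,2-shift of hydrogen in a singlet carbene. As a synthetic chemist I read the drawing atom by atom. On the left, C4 is bonded to the chlorine and to C3 alone. C3 carries H3, a second hydrogen and the carbon with the two methoxy groups. On the right, C4 holds the former H3 as well as the chlorine, and C3-C4 rises to a double bond. The two methoxy groups and their carbon are drawn the same on both sides. H3 travels between two neighbouring atoms, and nothing else in the drawing changes hands.

Before I plan around this step, I want a number for it, and the word barrier needs care. One saddle point can be quoted as several numbers, all correct, depending on how the energy is counted. How high is the climb from the carbene to the saddle point? How far does that figure move when the same structures are scored by another method? And how far when a solvent surrounds them?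

To keep the figures straight, energies are given in electronic energy at ωB97M-V/def2-TZVP//B3LYP-D3(BJ)/def2-SVP in the gas phase, unless something else is named, and a barrier is counted from the reactant at its lowest located minimum. For H3 on its way from C3 to C4, the calculation finds an 11.7 kcal/mol barrier in electronic energy above the reactant at its lowest located minimum at ωB97M-V/def2-TZVP//B3LYP-D3(BJ)/def2-SVP in the gas phase. That figure is my reference for what comes next.

Now the method changes and the structures stay put. On the geometries optimised at B3LYP-D3(BJ)/def2-SVP, the saddle point's and those of the minima on both sides, the barrier in electronic energy above the reactant at its lowest located minimum in the gas phase comes to 12.5 kcal/mol at B3LYP-D3(BJ)/def2-SVP, 14.2 kcal/mol at B3LYP-D3(BJ)/6-31G(d), 10.6 kcal/mol at PBE0-D3(BJ)/def2-SVP and 11.7 kcal/mol at ωB97M-V/def2-TZVP. The obvious yardstick is the method that optimised the geometries, and two of the others can be read straight against it. Set against B3LYP-D3(BJ)/def2-SVP, B3LYP-D3(BJ)/6-31G(d)//B3LYP-D3(BJ)/def2-SVP raises the barrier, counted from the reactant at its lowest located minimum, by 1.7 kcal/mol, both in electronic energy in the gas phase. On to the second comparison. Set against B3LYP-D3(BJ)/def2-SVP, PBE0-D3(BJ)/def2-SVP//B3LYP-D3(BJ)/def2-SVP lowers the barrier, counted from the reactant at its lowest located minimum, by 1.9 kcal/mol, both in electronic energy in the gas phase.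

My reactions run in a solvent, so the surroundings come last. Two solvents are on hand, each treated with two continuum models. Take the first solvent. Going from the gas phase to a conductor-like polarizable continuum model of acetonitrile at B3LYP-D3(BJ)/def2-SVP, in electronic energy, moves the barrier, counted from the reactant at its lowest located minimum, by 1.0 kcal/mol, which counts as about the same. A second model treats the same solvent. Going from the gas phase to the SMD (solvation model based on density) continuum model of acetonitrile at B3LYP-D3(BJ)/def2-SVP, in electronic energy, lowers the barrier, counted from the reactant at its lowest located minimum, by 1.6 kcal/mol. Now the other solvent. Going from the gas phase to a conductor-like polarizable continuum model of toluene at B3LYP-D3(BJ)/def2-SVP, in electronic energy, moves the barrier, counted from the reactant at its lowest located minimum, by 0.5 kcal/mol, which counts as about the same. Its second model comes next. Going from the gas phase to the SMD (solvation model based on density) continuum model of toluene at B3LYP-D3(BJ)/def2-SVP, in electronic energy, moves the barrier, counted from the reactant at its lowest located minimum, by 0.9 kcal/mol, which counts as about the same.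

Where does the step lead? It ends at `COC(/[CH:3]=[CH:4]/Cl)OC`, with C4 holding both the former H3 and the chlorine. The step has a reaction energy in electronic energy between the minima at the two ends of the path at B3LYP-D3(BJ)/def2-SVP in the gas phase that comes to -61.9 kcal/mol. It also has a reaction energy in electronic energy between the minima at the two ends of the path at ωB97M-V/def2-TZVP//B3LYP-D3(BJ)/def2-SVP in the gas phase that comes to -59.6 kcal/mol.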